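`C[c:5]1[cH:6]c(N)c[nH:4]1`

Two bonds carry the step: C5-H6 forms and C6-H6 breaks. In the reactant `C[c:5]1[cH:6]c(N)c[nH:4]1` the ring has five members. C5 bears the methyl group and is joined to the ring nitrogen N4 on one side and to C6 on the other; C6 holds the hydrogen H6. That hydrogen passes from C6 to the neighbouring carbon C5. The product `C[C@H:5]1[C-:6]=C(N)[CH+][NH:4]1` is drawn with four substituents on C5, namely the methyl group, H6, N4 and C6. C6 is left with no hydrogen and a formal negative charge, and the carbon between N4 and the amino-bearing carbon is drawn with a formal positive charge. At the saddle point C5, C6 and H6 form a three-membered ring of reacting atoms, with N4 outside it.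

The saddle point and the minima on both sides of it were optimised at B3LYP-D3(BJ)/def2-SVP in the gas phase; every other level enters as a single point on those geometries. A word on conventions comes before any energy: what follows is electronic energy at B3LYP-D3(BJ)/def2-SVP in the gas phase wherever nothing else is named, with each barrier counted from the minimum at the reactant end of the path.

How high is the barrier for this hydrogen shift, and how does its value depend on the level named with it? What does the dispersion term contribute? What does each change of level do?

The dispersion term is taken up at the start: at B3LYP-D3(BJ)/def2-SVP, in electronic energy, the D3(BJ) dispersion term moves the barrier, counted from the minimum at the reactant end of the path, by 0.0 kcal/mol, which counts as about the same. The next level in the series differs in functional and in basis set: in electronic energy in the gas phase, the change from B3LYP-D3(BJ)/def2-SVP to M06-2X/def2-TZVP//B3LYP-D3(BJ)/def2-SVP moves the barrier, counted from the minimum at the reactant end of the path, by 0.8 kcal/mol, which counts as about the same. For the remaining level, in electronic energy in the gas phase, the change from B3LYP-D3(BJ)/def2-SVP to ωB97M-V/def2-TZVP//B3LYP-D3(BJ)/def2-SVP lowers the barrier, counted from the minimum at the reactant end of the path, by 3.0 kcal/mol.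

The barriers themselves come in the same order of levels. At the geometry's own level the hydrogen shift has a 72.5 kcal/mol barrier in electronic energy above the minimum at the reactant end of the path at B3LYP-D3(BJ)/def2-SVP in the gas phase. With the dispersion term left out, the calculation finds a 72.5 kcal/mol barrier in electronic energy above the minimum at the reactant end of the path at B3LYP/def2-SVP//B3LYP-D3(BJ)/def2-SVP in the gas phase. The single points then yield a 71.7 kcal/mol barrier in electronic energy above the minimum at the reactant end of the path at M06-2X/def2-TZVP//B3LYP-D3(BJ)/def2-SVP in the gas phase. The series of barriers closes with a 69.5 kcal/mol barrier in electronic energy above the minimum at the reactant end of the path at ωB97M-V/def2-TZVP//B3LYP-D3(BJ)/def2-SVP in the gas phase.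

What separates the two minima at each of these levels? The product end of the path stands at a 64.6 kcal/mol reaction energy in electronic energy between the minima at the two ends of the path at B3LYP-D3(BJ)/def2-SVP in the gas phase. The dispersion-free single points give a 64.8 kcal/mol reaction energy in electronic energy between the minima at the two ends of the path at B3LYP/def2-SVP//B3LYP-D3(BJ)/def2-SVP in the gas phase. The third level in the series returns a 64.6 kcal/mol reaction energy in electronic energy between the minima at the two ends of the path at M06-2X/def2-TZVP//B3LYP-D3(BJ)/def2-SVP in the gas phase. The fourth level has a 61.7 kcal/mol reaction energy in electronic energy between the minima at the two ends of the path at ωB97M-V/def2-TZVP//B3LYP-D3(BJ)/def2-SVP in the gas phase.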